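`C[Si](C)(C)C[C:5](=O)[O:3]/[CH:1]=[CH:4]\[CH:9]=[N:7]\C>>C[Si](C)(C)C[C:5](=O)[N:7](C)/[CH:9]=[CH:4]\[CH:1]=[O:3]`

`C/[N:7]=[CH:9]/[CH:4]=[CH:1]\[O:3][C:5](=O)c1ccoc1>>C[N:7](/[CH:9]=[CH:4]\[CH:1]=[O:3])[C:5](=O)c1ccoc1`

One class holds both reactions shown: taken from left to right as drawn, either one is a 1,5-shift of an acyl group from oxygen to nitrogen.

The (trimethylsilyl)methyl member and the 3-furyl member share one chain: O3, C1, C4, C9 and N7 in that sequence, with a methyl group on N7 and the carbonyl carbon C5 attached to O3. The left-hand side of each reaction is a single molecule, an enol ester at O3 that ends in an imine at N7, with double bonds at C4-C1 and N7-C9. The right-hand side is also a single molecule, an amide at N7 that ends in an aldehyde at C1. For both reactions, the right-hand side has a new bond N7-C5, and O3-C5 is lost. C9-C4 rises to a double bond, and C1-O3 rises to a double bond. N7-C9 drops to a single bond, and C4-C1 drops to a single bond.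

The one group that is changed sits on C5, an atom whose bonds change, on both sides of each reaction. In the (trimethylsilyl)methyl member, it is a methylene carbon bearing a trimethylsilyl group, with the silicon two bonds away from C5. In the 3-furyl member, it is a furan ring, joined to C5 through a ring carbon that is not bonded to the ring oxygen.

Lower means more negative or less positive, and a lower member is named only where the two differ by more than 1.0 kcal/mol; right-hand side less left-hand side, taken between the reactant and the product, each at its lowest located minimum: that is either member's reaction energy; the four reaction energies are computed at B3LYP-D3(BJ)/def2-SVP for the gas phase; the same structures, optimised at B3LYP-D3(BJ)/def2-SVP, are used for both kinds of energy, and the harmonic frequencies come from that level; each free energy is that of ideal gases at 1 atm and 298.15 K.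

The reaction energies in electronic energy are -6.1 kcal/mol (the (trimethylsilyl)methyl member) and -8.0 kcal/mol (the 3-furyl member); the difference comes to 1.9 kcal/mol, and the lower value belongs to the 3-furyl member.

Taken in free energy, the reaction energy is -4.3 kcal/mol in the (trimethylsilyl)methyl member's case and -7.0 kcal/mol in the 3-furyl member's; the 3-furyl member's reaction energy is the lower of the two, by 2.7 kcal/mol.

The 3-furyl member's reaction energy less the (trimethylsilyl)methyl member's equals the energy of an exchange on paper, in which the 3-furyl member's reaction runs forwards and the (trimethylsilyl)methyl member's backwards.

From electronic energy to free energy, +1.8 kcal/mol is the shift of the (trimethylsilyl)methyl member's reaction energy and +1.0 kcal/mol that of the 3-furyl member's: the difference goes from -1.9 kcal/mol to -2.7 kcal/mol, a change of 0.8 kcal/mol.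

From 147 reactions of this class 168 pairs were formed and counted: by size, reaction energies shift by 1.5 kcal/mol in the median and differences change by 0.6 kcal/mol; eight in ten differences change by no more than 1.1 kcal/mol; for the 107 pairs that can be ranked in electronic energy, the ranking in free energy is the same in 98, reversed in none and too close to call in 9; that count includes this pair.

On a further pair from this class, the difference in free energy can be put equal to the one in electronic energy, a rule that is off by 1.1 kcal/mol or less eight times out of ten; the lower member stays the lower in 98 of 107 pairs that can be ranked; single reaction energies are shifted at least twice as much, 1.5 kcal/mol against 0.6 kcal/mol in the median; the accuracy of the harmonic treatment is not what these counts test.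

This pair's own difference changes by 0.8 kcal/mol between the two settings, within the rule's 1.1 kcal/mol; the 3-furyl member stays the lower member, in electronic energy and in free energy.

How often such an estimate holds was counted on some computed cases of the class; for further cases it may hold less often.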